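Bonds to make and break, by label, in `CC/[CH:8]=[N+:6](/C)[CH2-:2].c1cncc([C:7]#[CH:1])c1>>CC[C@@H:8]1[N:6](C)[CH2:2][CH:1]=[C:7]1c1cccnc1`. The step drawn here, read from left to right, is a 1,3-dipolar cycloaddition of an azomethine ylide to an alkyne. Two bonds are new on the right, C8-C7 and C2-C1. Nothing breaks outright, but C8-N6 drops to a single bond, and C7-C1 is triple on the left and double on the right.

The ylide `[CH2-:2]/[N+:6](C)=[CH:8]\CC` is an open three-atom unit of C8, N6 and C2, with a formal plus charge on N6 and a formal minus charge on C2. C8 carries one hydrogen and an ethyl group, N6 carries a methyl group, and C2 is a methylene end. The alkyne `[CH:1]#[C:7]c1cccnc1` has a pyridine ring on C7, joined meta to the ring nitrogen, and one hydrogen on C1.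

The product `CC[C@H:8]1[C:7](c2cccnc2)=[CH:1][CH2:2][N:6]1C` is one neutral molecule with a five-membered ring running C8, N6, C2, C1, C7 and back to C8. The ethyl-bearing carbon C8 is bonded to the pyridine-bearing carbon C7, and the methylene carbon C2 to the hydrogen-bearing carbon C1. C8 has four different neighbours, namely hydrogen, the ethyl group, N6 and C7, and is drawn with one configuration.

One set of geometries, optimised at B3LYP-D3(BJ)/def2-SVP, serves both levels; a reaction energy is the difference between the separate, relaxed molecules of the two sides; electronic energies in the gas phase are used throughout. The reaction energy of this step is -85.8 kcal/mol at B3LYP-D3(BJ)/def2-SVP, -86.8 kcal/mol at ωB97M-V/def2-TZVP; the shift is -1.0 kcal/mol. Within the class, over 482 counted steps, the same change of level shifts the reaction energy by -3.8 kcal/mol in the median, by -5.5 kcal/mol to -1.4 kcal/mol in eight of ten; this step is among those counted and lies over that span. For a further step of this class, the class's rule gives its reaction energy at ωB97M-V/def2-TZVP as the one at B3LYP-D3(BJ)/def2-SVP less 3.8 kcal/mol; the margin is 2.4 kcal/mol, as far as that span reaches from the median; the margin tells how well the one level can stand in for the other in this class, not how accurate either is. Applied to this step, the rule turns -85.8 kcal/mol into -89.6 kcal/mol (less 3.8 kcal/mol), against -86.8 kcal/mol at ωB97M-V/def2-TZVP, 2.8 kcal/mol away, outside the margin.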